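The question: which bonds change in `[CH2:8]=[N+:4]=[N-:3].CN(C)[C:5]#[N:1]>>CN(C)[C:5]1=[N:1][N:3]=[N:4][CH2:8]1`, and how high is the barrier of this step? In the diazo compound `[CH2:8]=[N+:4]=[N-:3]`, C8 is a methylene carbon bearing two hydrogens. It is doubly bonded to N4, which has a formal positive charge, and N4 is doubly bonded to the terminal N3, which has a formal negative charge. In the nitrile `CN(C)[C:5]#[N:1]`, C5 bears a dimethylamino group through that group's nitrogen and is triply bonded to N1, the terminal atom of the molecule. As drawn, from left to right, this step is a 1,3-dipolar cycloaddition of a diazo compound to a nitrile.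

Two bonds form. C8-C5 joins the methylene carbon of the diazo compound to the nitrile carbon, and N3-N1 joins the terminal nitrogen of the diazo compound to the nitrile nitrogen. C8-N4 drops to a single bond. C5-N1, a triple bond in the nitrile, is a double bond in the product. N4-N3 is drawn as a double bond in the diazo compound and in the product alike. The two hydrogens on C8 and the dimethylamino group on C5 are carried through as drawn.

What is new in `CN(C)[C:5]1=[N:1][N:3]=[N:4][CH2:8]1` is a ring of five atoms, two carbons and three nitrogens, and the formal charges of N3 and N4 are gone. C5 now bears the dimethylamino group, a double bond to N1 and a single bond to C8, while C8 is a ring methylene carbon between C5 and N4.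

Gas phase, electronic energies, barriers from the separated molecules; the geometries come from B3LYP-D3(BJ)/def2-SVP. The barrier of this step: 23.6 kcal/mol at B3LYP/def2-SVP; 18.4 kcal/mol at B3LYP-D3(BJ)/def2-SVP; the move, -5.2 kcal/mol. Of its class 44 steps are computed alike: for them that move has a median of -6.6 kcal/mol, and eight of ten lie between -8.7 kcal/mol and -5.2 kcal/mol: this step lies at the upper edge of that span. A next step of this class computed alike: its barrier at B3LYP/def2-SVP plus the class's median, give or take 2.1 kcal/mol, is what to expect at B3LYP-D3(BJ)/def2-SVP: it held in eight of ten or more of these steps. For this step too the sum came within the allowance: 17.0 kcal/mol, 1.4 kcal/mol from its barrier at B3LYP-D3(BJ)/def2-SVP; taken as it is, the barrier at B3LYP/def2-SVP misses that at B3LYP-D3(BJ)/def2-SVP by 5.2 kcal/mol; this step is one of the 44 steps counted.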